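The bonds to keep an eye on in `F[C@@H:2]1[CH2:1][C:5](c2ccccc2)=[N:6]1>>F/[CH:2]=[N:6]\[C:5](c1ccccc1)=[CH2:1]` are C1-C2, C1-C5, N6-C2 and C5-N6. C1-C2 breaks, and it is the one bond in the drawing that goes altogether. C1-C5 rises to a double bond, N6-C2 rises to a double bond, and C5-N6 drops to a single bond. No new pair of atoms gets joined. As drawn, from left to right, this step is a four-electron ring opening of a 1-azetine.

On the left stands a ring of four atoms, C1, C2, N6 and C5, with fluorine on C2, a phenyl group on C5 and two hydrogens on C1. On the right the ring is gone. Fluorine and hydrogen stay on C2, the phenyl group stays on C5, and C1 is now a methylene end. The open chain runs C2, N6, C5, C1.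

The saddle point between these two structures and the minima on both sides were optimised at B3LYP-D3(BJ)/def2-SVP in the gas phase. Every other level here is a single point on those structures. How high is the pass at the level of the geometry? What do the other levels give for it, and how far does each one stand from the first? What energy separates ring from chain?

Barriers are counted from the reactant at its lowest located minimum; unless something else is named they are given in electronic energy, in the gas phase, at B3LYP-D3(BJ)/def2-SVP. The geometry's own level has a barrier in electronic energy above the reactant at its lowest located minimum at B3LYP-D3(BJ)/def2-SVP in the gas phase that comes to 41.0 kcal/mol. Changing the basis set alone brings a barrier in electronic energy above the reactant at its lowest located minimum at B3LYP-D3(BJ)/6-31G(d)//B3LYP-D3(BJ)/def2-SVP in the gas phase that comes to 41.4 kcal/mol. Changing the functional on the original basis set brings a barrier in electronic energy above the reactant at its lowest located minimum at ωB97X-D/def2-SVP//B3LYP-D3(BJ)/def2-SVP in the gas phase that comes to 46.3 kcal/mol. That same functional on a third basis set brings a barrier in electronic energy above the reactant at its lowest located minimum at ωB97X-D/def2-TZVP//B3LYP-D3(BJ)/def2-SVP in the gas phase that comes to 45.6 kcal/mol.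

Now the two ends of the step, ring against open chain. The geometry's own level has a reaction energy of -5.7 kcal/mol in electronic energy between the separate, relaxed molecules of the two sides at B3LYP-D3(BJ)/def2-SVP in the gas phase. The second basis set brings a reaction energy of -4.6 kcal/mol in electronic energy between the separate, relaxed molecules of the two sides at B3LYP-D3(BJ)/6-31G(d)//B3LYP-D3(BJ)/def2-SVP in the gas phase. The second functional brings a reaction energy of -0.4 kcal/mol in electronic energy between the separate, relaxed molecules of the two sides at ωB97X-D/def2-SVP//B3LYP-D3(BJ)/def2-SVP in the gas phase. With the third basis set the calculation has a reaction energy of -0.4 kcal/mol in electronic energy between the separate, relaxed molecules of the two sides at ωB97X-D/def2-TZVP//B3LYP-D3(BJ)/def2-SVP in the gas phase.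

Back to the pass, taking the single points in the same order as before. For the second basis set, in electronic energy in the gas phase, the change from B3LYP-D3(BJ)/def2-SVP to B3LYP-D3(BJ)/6-31G(d)//B3LYP-D3(BJ)/def2-SVP moves the barrier, counted from the reactant at its lowest located minimum, by 0.4 kcal/mol, which counts as about the same. For the second functional on the original basis set, in electronic energy in the gas phase, the change from B3LYP-D3(BJ)/def2-SVP to ωB97X-D/def2-SVP//B3LYP-D3(BJ)/def2-SVP raises the barrier, counted from the reactant at its lowest located minimum, by 5.3 kcal/mol. And on the third basis set, in electronic energy in the gas phase, the change from B3LYP-D3(BJ)/def2-SVP to ωB97X-D/def2-TZVP//B3LYP-D3(BJ)/def2-SVP raises the barrier, counted from the reactant at its lowest located minimum, by 4.6 kcal/mol.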